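How far is the barrier of this reaction corrected between two kinds of energy, and what margin do I keep on a further reaction of its class?

The bonds to be made and broken stand in the labelled reaction: `COc1ccc([C:6]#[N+:3][CH2-:8])cc1.C[C:9]#[CH:4]>>COc1ccc([C:6]2=[N:3][CH2:8][CH:4]=[C:9]2C)cc1`. The step drawn here, read from left to right, is a 1,3-dipolar cycloaddition of a nitrile ylide to an alkyne.

Two bonds form: C6-C9 and C8-C4. No bond breaks as drawn. C9-C4 is a triple bond in the alkyne and a double bond in the product, and C8-N3 is drawn as a single bond on each side.

Now take the two molecules in turn, starting with the ylide. Its benzene ring carries two groups para to one another: a methoxy group and C6. C6 is triply bonded to N3, which bears a formal positive charge. N3 is singly bonded to C8, a methylene carbon with a formal negative charge. The ylide as a whole is neutral, and its reacting chain runs C6, N3, C8.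

The partner is propyne, and its two alkyne carbons differ. C9 bears the methyl group, and C4 bears the terminal hydrogen. The drawing therefore pairs the ends in one particular way: C6, with the aryl group, is joined to C9, with the methyl group, and the methylene carbon C8 is joined to C4, with its hydrogen.

The new ring has five members, one nitrogen and four carbons, and it bears no formal charges. In it C6 carries the aryl group and a double bond to N3, C9 the methyl group, C4 one hydrogen and C8 two.

Both barriers count from the separated molecules, at B3LYP-D3(BJ)/def2-SVP in the gas phase, with geometries and harmonic frequencies of that level; in this class two molecules meet at the saddle point. The energy that vibrations keep at absolute zero, the zero-point energy, differs between starting point and saddle point: that difference is added. 7.3 kcal/mol in electronic energy, 8.5 kcal/mol with zero-point energy: a correction of +1.2 kcal/mol. Four in five of 31 counted reactions of the class show a correction from +0.4 kcal/mol to +1.1 kcal/mol, median +0.7 kcal/mol. Adding 0.7 kcal/mol to the electronic barrier of each of these reactions gave the one with zero-point energy to within 0.4 kcal/mol in at least four cases in five: the margin to keep. 7.3 kcal/mol plus 0.7 kcal/mol makes 8.0 kcal/mol; computed: 8.5 kcal/mol; the gap, 0.5 kcal/mol, lies outside the margin.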